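`CC(=O)/[CH:3]=[N+:1](/C)[O-:5].CN(C)[C:7]#[N:8]`

Five atoms close into the ring here: C3, N1, O5, C7 and N8, in `CC(=O)/[CH:3]=[N+:1](/C)[O-:5].CN(C)[C:7]#[N:8]>>CC(=O)[C@H:3]1[N:1](C)[O:5][C:7](N(C)C)=[N:8]1`. As drawn, from left to right, this step is a 1,3-dipolar cycloaddition of a nitrone to a cyano group. I read the left side. C3 carries the carbonyl group and one hydrogen, and it is drawn double to N1. N1 holds a methyl group, a formal plus charge and O5, which holds a formal minus charge. In the other molecule, C7 is drawn triple to N8 and carries a nitrogen with two methyl groups. Now the right side. Two bonds form: C3-N8 and O5-C7. C3-N1 drops to a single bond. N8-C7 is drawn double there. Both formal charges are gone. The saddle point is s-trans at that carbonyl group.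

That settles the atoms. Now the climb. How high is it, and from where do I count? Does another starting point give another number? What becomes of that number when I keep the geometries and change the level?

I fix the convention: the setting, unless another is named: electronic energy, ωB97M-V/def2-TZVP//B3LYP-D3(BJ)/def2-SVP, the gas phase, with a barrier measured from the separated molecules. The calculation gives a barrier of 11.5 kcal/mol in electronic energy above the separated molecules at ωB97M-V/def2-TZVP//B3LYP-D3(BJ)/def2-SVP in the gas phase.

The two partners also form a complex, a minimum of its own at the reactant end. That minimum is my next starting point. It yields a barrier of 20.1 kcal/mol in electronic energy above the complex of the two partners at ωB97M-V/def2-TZVP//B3LYP-D3(BJ)/def2-SVP in the gas phase. How far apart do the two zeros lie? Counted from the complex of the two partners the barrier in electronic energy at B3LYP-D3(BJ)/def2-SVP in the gas phase is 11.1 kcal/mol higher than counted from the separated molecules. The depth of the complex is no sharp number here: in a double-zeta basis close partners borrow each other's basis functions, and that lowers both the complex and the transition state by a few kcal/mol against the separated molecules.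

Next I hold the geometries and swap the level. On the geometries optimised at B3LYP-D3(BJ)/def2-SVP, the saddle point's and those of the minima on both sides, the barrier in electronic energy above the separated molecules in the gas phase comes to 8.7 kcal/mol at B3LYP-D3(BJ)/def2-SVP, 16.2 kcal/mol at B3LYP/6-31G(d), 15.6 kcal/mol at ωB97X-D/def2-TZVP and 11.5 kcal/mol at ωB97M-V/def2-TZVP. I take the shifts against the geometry's own level one at a time. Set against B3LYP-D3(BJ)/def2-SVP, B3LYP/6-31G(d)//B3LYP-D3(BJ)/def2-SVP raises the barrier, counted from the separated molecules, by 7.5 kcal/mol; both barriers are in electronic energy in the gas phase. Set against B3LYP-D3(BJ)/def2-SVP, ωB97X-D/def2-TZVP//B3LYP-D3(BJ)/def2-SVP raises the barrier, counted from the separated molecules, by 6.9 kcal/mol; both barriers are in electronic energy in the gas phase.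

Where does the step lead? I note a -21.0 kcal/mol reaction energy in electronic energy between the minima at the two ends of the path at B3LYP-D3(BJ)/def2-SVP in the gas phase. I also note a -27.3 kcal/mol reaction energy in electronic energy between the minima at the two ends of the path at ωB97M-V/def2-TZVP//B3LYP-D3(BJ)/def2-SVP in the gas phase.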